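The question is how high the barrier of the step `CCC[N:9]1[C:8](=[O:1])[C:5](=[O:3])[CH:2]=[C:6]1c1ccccc1>>CCC/[N:9]=[C:6](\c1ccccc1)[CH:2]=[C:5]=[O:3].[C-:8]#[O+:1]` stands, how long N9-C8 and C8-C5 are at the transition state, and where on the path that transition state lies.

The forecaster pictured the five-membered ring casting out C8 with O1 as carbon monoxide, and it pictured the four remaining ring atoms N9, C6, C2 and C5 unfolding into an open chain. The step drawn here, read from left to right, is a loss of carbon monoxide from a pyrrole-2,3-dione to an imidoylketene.

In the drawing, N9 carries the propyl group and C6 carries the phenyl group. C8 carries O1, C5 carries O3, and these two carbonyl carbons are joined to each other in the ring. Two bonds break, N9-C8 and C8-C5. On the right-hand side C8-O1 rises to a triple bond, N9-C6 rises to a double bond, C2-C6 drops to a single bond and C5-C2 rises to a double bond, which gives the ketene.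

The forecaster reasoned that C8-C5 would be intrinsically weak because the bond joined two electron-poor carbonyl carbons, and it expected that bond to be stretched strongly at the transition state. The forecaster argued that N9-C8 was an amide bond strengthened by donation from the nitrogen lone pair, and it expected this bond to be only moderately stretched at the saddle point. That lone pair should then be starting to swing toward C6. The forecaster reasoned that one bond would be largely broken and the other only partly, and it concluded that the transition state would sit near the middle of the path. The forecaster judged that nothing special would drive the loss of carbon monoxide from this five-membered dicarbonyl ring, and it expected the barrier of a thermal step that would need heating.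

Now the height of the barrier. The level is ωB97M-V/def2-TZVP//B3LYP-D3(BJ)/def2-SVP in the gas phase and the energies are given in electronic energy with zero-point energy, unless something else is named; a barrier is counted from the minimum at the reactant end of the path. On the geometries optimised at B3LYP-D3(BJ)/def2-SVP, the saddle point's and those of the minima on both sides, the barrier in electronic energy with zero-point energy above the minimum at the reactant end of the path in the gas phase comes to 42.2 kcal/mol at B3LYP-D3(BJ)/def2-SVP, 42.7 kcal/mol at M06-2X/6-31G(d), 40.8 kcal/mol at M06-2X/def2-TZVP, 44.1 kcal/mol at ωB97X-D/6-311+G(d,p) and 40.7 kcal/mol at ωB97M-V/def2-TZVP. The blind forecast of 33.0 kcal/mol for the barrier in electronic energy with zero-point energy above the minimum at the reactant end of the path at ωB97M-V/def2-TZVP//B3LYP-D3(BJ)/def2-SVP in the gas phase came out 7.7 kcal/mol too low.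

The step as a whole comes with a 24.8 kcal/mol reaction energy in electronic energy with zero-point energy between the minima at the two ends of the path at ωB97M-V/def2-TZVP//B3LYP-D3(BJ)/def2-SVP in the gas phase. Two continuum treatments of the medium come next. Going from the gas phase to a conductor-like polarizable continuum model of toluene at B3LYP-D3(BJ)/def2-SVP, in electronic energy, raises the barrier, counted from the reactant at its lowest located minimum, by 2.8 kcal/mol. Going from the gas phase to a conductor-like polarizable continuum model of acetonitrile at B3LYP-D3(BJ)/def2-SVP, in electronic energy, raises the barrier, counted from the reactant at its lowest located minimum, by 5.3 kcal/mol.

Now the two breaking bonds. The optimised ring has N9-C8 at 1.40 Å at the reactant end of the path, and the saddle point has N9-C8 at 2.10 Å at the transition state. The forecast of 1.62 Å for N9-C8 came out 0.48 Å too short. For the bond between the two carbonyl carbons, the ring has C8-C5 at 1.57 Å at the reactant end of the path, and the saddle point has C8-C5 at 2.28 Å at the transition state. The forecast of 2.15 Å for C8-C5 came out 0.13 Å too short, which counts as a hit.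

For the progress of the bonds, by bond order is meant the Wiberg bond order in the IAO basis, by charge the IAO charge, at B3LYP-D3(BJ)/def2-SVP. The saddle point has N9-C8 with a bond order of 0.32 at the transition state and C8-C5 with a bond order of 0.24. Along the chain from N9 to C5 it has N9-C6 with a bond order of 1.69, C5-C2 with a bond order of 1.52 and C2-C6 with a bond order of 1.14. The two carbon-oxygen links have C8-O1 with a bond order of 2.32 and C5-O3 with a bond order of 1.99.

The atoms around the break carry these charges. The departing carbon has C8 with a charge of 0.37 e at the reactant end of the path, and at the saddle point C8 with a charge of 0.17 e at the transition state. The neighbouring carbonyl carbon has C5 with a charge of 0.30 e at the reactant end of the path, and at the saddle point C5 with a charge of 0.44 e at the transition state. The ring nitrogen has N9 with a charge of -0.18 e at the reactant end of the path, and at the saddle point N9 with a charge of -0.24 e at the transition state.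

How far the breaking bonds have come is the remaining measure. N9-C8 stands at 74% of its change in bond order, and C8-C5 stands at 73% of its change in bond order. The two bonds also give a synchronicity of 1.00 at the transition state. The path has a single stage. As for the place of the saddle point on that path, the blind forecast that the transition state would be central does not hold: the transition state is late.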